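In `COC(=O)[c:7]1c(=O)o[cH:6][cH:3][cH:5]1.CC(=O)N[CH:8]=[CH2:1]>>COC(=O)[C@@:7]12C(=O)O[C@@H:6]([CH:3]=[CH:5]1)[CH2:1][C@H:8]2NC(C)=O`, the bonds that have to be made are C7-C8 and C6-C1, and no pair of bonded atoms comes apart.

As drawn, from left to right, this step is a Diels-Alder reaction of a 2-pyrone with an alkene.

The pyrone `COC(=O)[c:7]1[cH:5][cH:3][cH:6]oc1=O` is a ring of C7, C5, C3, C6, the ring oxygen and the ring carbonyl carbon, with C7-C5 and C3-C6 drawn as its carbon-carbon double bonds. C6 carries one hydrogen and is bonded to the ring oxygen. C7 carries the methyl ester group and is bonded to the ring carbonyl carbon, which puts two carbonyl groups on this reacting atom. The alkene `[CH2:1]=[CH:8]NC(C)=O` has a methylene end, C1, and a second carbon, C8, which carries one hydrogen and the nitrogen of an acetamido group.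

The product `COC(=O)[C@@:7]12[CH:5]=[CH:3][C@@H:6]([CH2:1][C@H:8]1NC(C)=O)OC2=O` is bicyclic, with C7 and C6 as bridgeheads joined by three bridges of two atoms each: C5 and C3; C8 and C1; and the ring carbonyl carbon with the ring oxygen. C7-C5 drops to a single bond, as do C3-C6 and C8-C1, and C5-C3 rises to a double bond. C7 has four carbon neighbours: the ester carbon, the ring carbonyl carbon, C5 and C8. C6 is bonded to the ring oxygen, C3, C1 and its hydrogen. C8 bears the acetamido nitrogen and its hydrogen between C7 and C1. The drawing specifies the configuration at C7, C6 and C8.

The comparison is of electronic energies in the gas phase; both levels are run on one set of geometries, from B3LYP-D3(BJ)/def2-SVP; each reaction energy is taken between the separate, relaxed molecules of the two sides.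

For this step the calculation gives a reaction energy of -25.0 kcal/mol at M06-2X/def2-TZVP and of -29.5 kcal/mol at ωB97M-V/def2-TZVP: a shift of -4.5 kcal/mol.

Within the class, over 317 counted steps, the median shift is -4.1 kcal/mol and eight of ten fall between -4.7 kcal/mol and -3.5 kcal/mol; among those counted, this step lies inside that span.

As to a further step of the class, the estimate of the reaction energy at ωB97M-V/def2-TZVP is the value at M06-2X/def2-TZVP less 4.1 kcal/mol, allowing 0.6 kcal/mol (how far that span reaches from its median); the margin is on the shift between the two levels alone, not on how accurate either level is.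

Worked on this step, -25.0 kcal/mol less 4.1 kcal/mol makes -29.1 kcal/mol; the value computed at ωB97M-V/def2-TZVP is -29.5 kcal/mol; the difference, 0.4 kcal/mol, is inside the margin.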